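The step under discussion is drawn as `c1cnc([C@H]([C@]2(C[C@@](C2)(C)O)c2cccc(C(F)(F)F)c2)[OH:2])cc1.O=[C:8](C)[n+:9]1ccc(cc1)N(C)C.CC(=O)[O-:6]>>c1ccc(nc1)[C@@H]([O:2][C:8](C)=O)[C@]1(C[C@](C)(C1)O)c1cccc(C(F)(F)F)c1.O=C(C)[OH:6].CN(c1cc[n:9]cc1)C`. In the substrate, O2 is the oxygen of a secondary hydroxyl group, and H2 is its hydrogen. The carbon bearing O2 also carries a pyridine ring, joined through the ring carbon next to the nitrogen. Its other neighbour is a quaternary carbon, which bears an aryl ring with a trifluoromethyl group. That quaternary carbon belongs to a four-membered ring, and a methyl group and a second hydroxyl group share another carbon of this ring. C8 is the carbonyl carbon of an acetyl group, bonded to N9, the formally positive ring nitrogen of the acetyl dimethylaminopyridinium. The dimethylamino group stands para to N9. O6 belongs to the acetate and carries the formal negative charge.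

The drawing shows an acyl transfer from an acyl pyridinium ion to an alcohol, with a carboxylate taking the proton. O2-C8 and H2-O6 form, while C8-N9 and O2-H2 break. In the products, O2 is the ester oxygen, the former H2 stands on O6 in acetic acid, and N9 is a neutral ring nitrogen.

At the transition state, which oxygen is H2 nearer to, and how long are O2-C8 and C8-N9? The computed structure shows an O2-C8 distance of 2.05 Å and H2-O6 at 1.10 Å and C8-N9 at 1.51 Å and O2-H2 at 1.34 Å in the transition structure. The two bonds that break measure a C8-N9 distance of 1.46 Å in the path's first minimum and an O2-H2 distance of 0.99 Å in the path's first minimum. The counterparts for the two new bonds are an O2-C8 distance of 1.37 Å at the product end and an H2-O6 distance of 0.98 Å at the end of the path.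

What do the electrons around these atoms show? The bond orders are Wiberg values, from GFN2-xTB. Around the proton, the transition state has an O2-H2 bond order of 0.25 in the transition state and an H2-O6 bond order of 0.58. Around C8, the same structure has an O2-C8 bond order of 0.28 and a C8-N9 bond order of 0.84. These values describe one structure and carry no statement about a course in time.

How high is the barrier, and where does the step finish? The source of the structures and energies is OrbMol v2, a neural network potential. The potential approximates ωB97M-V with def2-TZVPD. The electronic energies were corrected by a small network taught on similar steps at the potential's target DFT level. The zero is the minimum on the reactant side, in gas-phase electronic energy; at the start of the path the molecules form one complex. The calculation finds a barrier of 10.5 kcal/mol. The step comes out with a -13.6 kcal/mol reaction energy from the first minimum to the last, where the products stay together as one complex. The start is one located arrangement of the partners, in one conformer, which need not be the lowest. Zero-point energy is missing from the electronic energies, while a hydrogen moves in this step. At the end of this path the pyridine has left the carbon; a shallow tetrahedral adduct on the way is not ruled out at the reference level.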